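Question: how does the ring closure between `[O-][N+]#CBr` and `CO/C=C/[N+](=O)[O-]` run along its path, where does its transition state lie, and how high is the barrier?

Begin at the reactant end, where all bonds are still as drawn. The one partner, with labels `Br[C:3]#[N+:8][O-:2]`, is a chain of three reacting atoms: C3 carries the bromine and is triply bonded to N8, N8 carries a formal positive charge, and O2 at the end of the chain carries a formal negative charge. The other partner, with labels `CO/[CH:6]=[CH:4]/[N+](=O)[O-]`, is an alkene. Its carbon C6 bears the methoxy group and its carbon C4 bears the nitro group, the two groups standing on opposite sides of the double bond. The product `CO[C@@H:6]1[O:2][N:8]=[C:3](Br)[C@H:4]1[N+](=O)[O-]` is a ring of five atoms, made up of C6, O2, N8, C3 and C4.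

Reading reactants against product, two bonds form. C3-C4 forms between the carbon with the bromine and the carbon with the nitro group. O2-C6 forms between the terminal oxygen and the carbon with the methoxy group. Within the chain, C3-N8 drops to a double bond. Within the alkene, C4-C6 drops to a single bond. At the transition state the reacting atoms form a ring of five atoms.

Three things are open. Does the path pass through one stage or through several? Where along the bond changes does the energy reach its top? How far have the two new bonds come at given points of the path?

Two conventions are needed. For the energies, unless something else is named, an energy here is an electronic energy at B3LYP-D3(BJ)/def2-SVP in the gas phase, and a barrier is counted from the complex of the two partners. For the bonds, by bond order is meant the Wiberg bond order in the IAO basis.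

On the number of stages, the path has a single stage.

Now walk along the path, watching the two gaps that have to close, the one between C3 and C4 and the one between O2 and C6. At a point on the climb, 24% into the stretch of the path in which the bonds change, the electronic energy at B3LYP-D3(BJ)/def2-SVP in the gas phase stands at 12.2 kcal/mol above the complex of the two partners; C3-C4 is 2.29 Å long (bond order 0.21), O2-C6 is 2.40 Å long (0.16).

The next thing to look for is the top of the profile. In the calculation, the transition state comes at 28% of the stretch of the path in which the bonds change, and judged by how far the bond changes have come, the transition state is early.

Beyond the top, the same two contacts are the ones to watch, now alongside the energy. Here, 50% into the stretch of the path in which the bonds change, the electronic energy at B3LYP-D3(BJ)/def2-SVP in the gas phase stands at 5.0 kcal/mol above the complex of the two partners; C3-C4 is 1.93 Å long (bond order 0.62), O2-C6 is 2.17 Å long (0.39).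

How far along does each new bond reach the midpoint of its change? For the carbon-carbon contact, C3-C4 is half changed at 43% of the stretch of the path in which the bonds change. For the oxygen-carbon contact, O2-C6 is half changed at 58% of that stretch.

There remains the height of the barrier. The computed profile has a barrier in electronic energy above the complex of the two partners at B3LYP-D3(BJ)/def2-SVP in the gas phase that comes to 12.3 kcal/mol. On the same geometries, the second level yields a barrier in electronic energy above the complex of the two partners at ωB97M-V/def2-TZVP//B3LYP-D3(BJ)/def2-SVP in the gas phase that comes to 15.2 kcal/mol.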